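Which groups sit on and next to the reacting atoms of this step, `COC(=O)[C@@:2]12[C@@](C)(Br)C[C@@H:1]([CH:8]=[CH:7]1)[O:9][C:6]2=O>>COC(=O)[C:2]1=[CH:7][CH:8]=[CH:1]C[C@]1(C)Br.O=[C:6]=[O:9]`?

The step drawn here, read from left to right, is a retro-Diels-Alder loss of carbon dioxide from the bicyclic adduct of a 2-pyrone and an alkene.

C2 is a quaternary bridgehead. It carries a methyl ester group and is bonded to C6, the carbonyl carbon of the lactone, to the alkene carbon C7, and to a ring carbon that bears a methyl group and a bromine atom. The other bridgehead, C1, carries one hydrogen and is bonded to O9, to the alkene carbon C8, and to a methylene group, whose other neighbour is the carbon with the bromine.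

How is the framework between these two atoms built? Three bridges of two atoms each join C2 and C1: the alkene pair C7 and C8, the lactone pair C6 and O9, and the pair made up of the bromine-bearing carbon and the methylene group. Any two of these bridges make up a six-membered ring with the bridgeheads.

Which bonds change? C2-C6 breaks, and C1-O9 breaks. C7-C8 drops to a single bond, C2-C7 rises to a double bond, C8-C1 rises to a double bond, and O9-C6 rises to a double bond.

What is new in the products? The carbocycle `COC(=O)[C:2]1=[CH:7][CH:8]=[CH:1]C[C@]1(C)Br` is a single six-membered ring holding a conjugated diene, with the ester group now on the alkene carbon C2. The second product, `O=[C:6]=[O:9]`, is carbon dioxide, built from C6, O9 and the carbonyl oxygen of the lactone.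

Gas phase, electronic energies, barriers from the reactant at its lowest located minimum; the geometries come from B3LYP-D3(BJ)/def2-SVP.

This step's barrier is 27.5 kcal/mol at B3LYP-D3(BJ)/def2-SVP and 25.4 kcal/mol at B3LYP-D3(BJ)/def2-TZVP: it moves by -2.1 kcal/mol.

Among the 244 steps of its class computed alike the median move is -2.4 kcal/mol; between -3.0 kcal/mol and -1.9 kcal/mol lie eight of ten: this step lies inside that span.

A next step of this class computed alike: its barrier at B3LYP-D3(BJ)/def2-SVP plus the class's median, give or take 0.6 kcal/mol, is what to expect at B3LYP-D3(BJ)/def2-TZVP: it held in eight of ten or more of these steps.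

This step's own barriers, 27.5 kcal/mol at B3LYP-D3(BJ)/def2-SVP and 25.4 kcal/mol at B3LYP-D3(BJ)/def2-TZVP, differ by 2.1 kcal/mol; the class's median added gives a sum of 25.1 kcal/mol, 0.3 kcal/mol away: within the allowance.

This step is one of the 244 steps counted. B3LYP-D3(BJ)/def2-TZVP puts this step's barrier too low: on the same geometries ωB97M-V/def2-TZVP gives 34.5 kcal/mol.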